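Two molecules of one ketene meet here, `O=[C:6]=[CH:1]Cl` and `O=[C:4]=[CH:9]Cl`. In the one molecule C1 bears a chlorine and a hydrogen, and its neighbour C6 bears the oxygen through a double bond. In the other molecule C9 bears the chlorine and the hydrogen, and its neighbour C4 bears the oxygen in the same way. Each molecule has a carbon-carbon double bond between these two atoms, and both carbon-oxygen double bonds are still drawn in the product.

The whole change is drawn as `O=[C:6]=[CH:1]Cl.O=[C:4]=[CH:9]Cl>>O=[C:6]1[C@@H:1](Cl)[C:4](=O)[C@@H:9]1Cl`, and the product is `O=[C:6]1[C@@H:1](Cl)[C:4](=O)[C@@H:9]1Cl`. That product is a ring of four carbon atoms, in which carbonyl groups and chlorine-bearing carbons alternate. Two bonds form, C1-C4 and C6-C9. Each of them joins a chlorine-bearing carbon of one molecule to the oxygen-bearing carbon of the other. C1-C6 drops to a single bond, and C9-C4 drops to a single bond.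

From here on the calculation speaks. What follows is electronic energy at B3LYP-D3(BJ)/def2-SVP in the gas phase wherever nothing else is named, with each barrier counted from the complex of the two partners. By bond order is meant the Wiberg bond order in the IAO basis.

Where do the atoms stand near the start of the stretch? The two distances to watch are those that are to become the new ring bonds, C1-C4 and C6-C9. 1% into the stretch of the path in which the bonds change, the electronic energy at B3LYP-D3(BJ)/def2-SVP in the gas phase stands at 7.3 kcal/mol above the complex of the two partners; C1-C4 is 2.42 Å long (bond order 0.10), C6-C9 is 2.99 Å long (0.01).

How high is the pass on the way to the ring? The climb to the saddle point comes out as a barrier of 15.7 kcal/mol in electronic energy above the complex of the two partners at B3LYP-D3(BJ)/def2-SVP in the gas phase. Beside it stands a barrier of 18.4 kcal/mol in electronic energy above the complex of the two partners at ωB97M-V/def2-TZVP//B3LYP-D3(BJ)/def2-SVP in the gas phase.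

Where on the path does this saddle point lie? The transition state lies at 24% of the stretch of the path in which the bonds change. Judged by how far the bond changes have come, the transition state is early.

Which of the two new bonds has come further at that saddle point? At the transition state, C6-C9 is less advanced than C1-C4.

Do the two bonds change together over the whole path, or one after the other? And is there any intermediate stop between the two partners and the ring? The path runs in one stage. Along the path C6-C9 lags behind C1-C4. Each new bond can also be placed on the path by the midpoint of its own change. C1-C4 reaches half of its change at 21% of the stretch of the path in which the bonds change, and C6-C9 reaches half of its change at 57% of that stretch.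

The last place to look is the product end of the stretch, with the same two distances in view and the energy beside them. 99% into the stretch of the path in which the bonds change, the electronic energy at B3LYP-D3(BJ)/def2-SVP in the gas phase stands at 14.0 kcal/mol below the complex of the two partners; C1-C4 is 1.54 Å long (bond order 0.91), C6-C9 is 1.66 Å long (0.83).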